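Seeing `CC(=O)O[C@H]1C[C@@H:1]2[CH:6]=[CH:9][C@H:8]1[C:4](=O)[O:3]2>>O=[C:4]=[O:3].CC(=O)O[C@H]1C[CH:1]=[CH:6][CH:9]=[CH:8]1`, the forecaster thought of a carbon dioxide unit held across a ring.

The step drawn here, read from left to right, is a retro-Diels-Alder loss of carbon dioxide from the bicyclic adduct of a 2-pyrone and an alkene.

What does the drawing itself say? The reactant `CC(=O)O[C@H]1C[C@@H:1]2[CH:6]=[CH:9][C@H:8]1[C:4](=O)[O:3]2` has a six-membered carbon ring with one double bond and an acetoxy group. A bridge of two atoms spans this ring. C4 carries a carbonyl oxygen and is bonded to C8 and to O3, and O3 is bonded to C1. The acetoxy group stands on the ring carbon next to C8, and the C6-C9 double bond links the two carbons that the bridge holds apart on one side. Two bonds break, C8-C4 and C1-O3. In the drawn products, C6-C1 and C8-C9 rise to double bonds, C9-C6 drops to a single bond and O3-C4 rises to a double bond. What leaves is `O=C=O`, and what stays is the diene `CC(=O)O[C@@H]1C=CC=CC1`.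

How high should the barrier be? The forecaster reasoned that electrons shared around the ring coming apart should ease the passage, even with two bonds breaking at once. It judged that the loss of carbon dioxide from a bicyclic lactone of this kind would be feasible.

How far should each bond stretch? The forecaster judged C1-O3 to be the weaker and more polarizable of the two. It reasoned that breaking this bond would leave a developing alkene at C1 stabilised by conjugation with the C9-C6 double bond, but it mistook the partner: C9-C6 becomes single, and that alkene is conjugated with the new C8-C9 double bond. On the forecaster's reasoning, C1-O3 should stand further along at the transition state, and C8-C4 should trail it somewhat.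

What should the transition state look like? The forecaster reasoned that both bonds would be partly broken and neither severed. It concluded that the transition state would be central.

Now the calculation, taking the carbon-carbon bond to begin with. The optimised structures have C8-C4 measuring 1.53 Å at the reactant end of the path and C8-C4 measuring 1.78 Å at the transition state. The forecast of 2.25 Å for C8-C4 came out 0.47 Å too long.

The carbon-oxygen bond comes next, with C1-O3 measuring 1.45 Å at the reactant end of the path and C1-O3 measuring 2.18 Å at the transition state. The forecast of 2.05 Å for C1-O3 came out 0.13 Å too short, which counts as a hit.

Bond orders are Wiberg bond orders in the IAO basis and charges are IAO charges, at B3LYP-D3(BJ)/def2-SVP.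

How far has each breaking bond come? The saddle point has C8-C4 with a bond order of 0.59 at the transition state and C1-O3 with a bond order of 0.28. In the same structure, C8-C4 has covered 37% of the way to its product bond order, and C1-O3 has covered 70% of the way to its product bond order. On average the two breaking bonds stand at 53% of their change in bond order. The blind forecast that the transition state would be central holds: this is a central transition state.

What happens around the ring at that point? The calculation has C8-C9 with a bond order of 1.26 at the transition state, C6-C1 with a bond order of 1.43 and C9-C6 with a bond order of 1.45. Within the departing unit stands O3-C4 with a bond order of 1.51.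

What motion carries the molecule across? The saddle point has a single imaginary frequency of 517i cm-1. Of that motion, of the stretching of the two breaking bonds in the imaginary mode, C8-C4 makes up 61%.

Where does the charge sit on the oxygen of the bridge? The path starts with a charge of -0.34 e on O3 at the reactant end of the path and reaches a charge of -0.44 e on O3 at the transition state.

What remains is the energy. Here the level is ωB97X-D/def2-SVP//B3LYP-D3(BJ)/def2-SVP in the gas phase, energies are told in electronic energy and a barrier is measured from the reactant at its lowest located minimum, save where something else is named.

How do the two sides of the step compare? Between them lies a reaction energy that comes to 0.4 kcal/mol in electronic energy between the separate, relaxed molecules of the two sides at ωB97X-D/def2-SVP//B3LYP-D3(BJ)/def2-SVP in the gas phase.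

And the climb to the saddle point? The step faces a barrier that comes to 38.4 kcal/mol in electronic energy above the reactant at its lowest located minimum at ωB97X-D/def2-SVP//B3LYP-D3(BJ)/def2-SVP in the gas phase. The blind forecast of 33.0 kcal/mol for the barrier in electronic energy above the reactant at its lowest located minimum at ωB97X-D/def2-SVP//B3LYP-D3(BJ)/def2-SVP in the gas phase came out 5.4 kcal/mol too low.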